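In `C/[N:6]=[N+:5](\C)[N-:4]c1ccc(F)cc1` the nitrogen chain N6, N5, N4 carries a methyl group on N6, a methyl group on N5 and a 4-fluorophenyl group on N4, and `Br[C:9]#[CH:7]` has bromine on C9 and hydrogen on C7. The other member, `C/[N:6]=[N+:5](\C)[N-:4]C(=O)C(F)(F)F`, differs in one place: a trifluoroacetyl group stands on N4. N4 is itself a reacting atom. As drawn, `C/[N:6]=[N+:5](\C)[N-:4]c1ccc(F)cc1.Br[C:9]#[CH:7]>>C[N:6]1[N:5](C)[N:4](c2ccc(F)cc2)[CH:7]=[C:9]1Br` forms N4-C7 and N6-C9 and closes a five-membered ring.

What should the swap of groups do to the barrier? The forecaster reasoned that the step would be governed by donation from the dipole into the empty orbital of the alkyne. The forecaster judged that the 4-fluorophenyl group would be a mild acceptor and would leave a high-lying filled orbital on N4. The trifluoroacetyl group was expected to pull the charge of N4 into its carbonyl and to make N4 a poorer nucleophile. Forming the new bond at N4 should also give up an amide-like conjugation in that member. The forecaster concluded that the 4-fluorophenyl member would have the lower barrier, and it guessed a definite gap between the two.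

Energies are given in electronic energy at ωB97M-V/def2-TZVP//B3LYP-D3(BJ)/def2-SVP in the gas phase, unless something else is named, and a barrier is counted from the separated molecules. The blind forecast that the 4-fluorophenyl member would have the lower barrier does not hold: the barrier in electronic energy above the separated molecules at ωB97M-V/def2-TZVP//B3LYP-D3(BJ)/def2-SVP in the gas phase for the 4-fluorophenyl member, 15.3 kcal/mol, is higher than that for the trifluoroacetyl member, 11.9 kcal/mol. In the calculation, the barrier in electronic energy above the separated molecules at ωB97M-V/def2-TZVP//B3LYP-D3(BJ)/def2-SVP in the gas phase of the 4-fluorophenyl member lies 3.4 kcal/mol above that of the trifluoroacetyl member. As for the size of that gap, the blind forecast of 4.0 kcal/mol for the gap by which the 4-fluorophenyl member would lie below the other, both barriers taken in electronic energy above the separated molecules at ωB97M-V/def2-TZVP//B3LYP-D3(BJ)/def2-SVP in the gas phase, came out 7.4 kcal/mol too large.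

Where does each step end? The reaction energy in electronic energy between the separate, relaxed molecules of the two sides at ωB97M-V/def2-TZVP//B3LYP-D3(BJ)/def2-SVP in the gas phase for the trifluoroacetyl member, -66.3 kcal/mol, is lower than that for the 4-fluorophenyl member, -61.4 kcal/mol.

What do the two transition states look like? The group stands on N4. The next bond to ask about is N4-C7, and here N4-C7 at the transition state of the 4-fluorophenyl member, 2.22 Å, is longer than that bond at the transition state of the trifluoroacetyl member, 2.17 Å. The other forming bond joins N6 to C9: N6-C9 at the transition state of the trifluoroacetyl member, 2.19 Å, is longer than that bond at the transition state of the 4-fluorophenyl member, 2.10 Å.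

How do the two distances stand within each member? For the trifluoroacetyl group, N6-C9 at the transition state of the trifluoroacetyl member, 2.19 Å, and N4-C7, 2.17 Å, are about the same. For the 4-fluorophenyl group, N4-C7 at the transition state of the 4-fluorophenyl member, 2.22 Å, is longer than N6-C9, 2.10 Å.

How far has each bond come? The bond orders are of Wiberg's kind, in the IAO basis, at B3LYP-D3(BJ)/def2-SVP. By these measures, N4-C7 and N6-C9 are about equally far along at the transition state of the trifluoroacetyl member, and N6-C9 and N4-C7 are about equally far along at the transition state of the 4-fluorophenyl member. The two members are about the same in the mean share of their change in bond order that the two forming bonds have made and the synchronicity, all at the transition state, and the transition state is early in both members.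

Does the N6-C9 distance at the transition state go along with the barrier here?

In this pair the lower barrier in electronic energy above the separated molecules at ωB97M-V/def2-TZVP//B3LYP-D3(BJ)/def2-SVP in the gas phase goes with the longer N6-C9 distance at the transition state.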